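`CC(C)/[CH:1]=[S+:5]/[O-:2].Clc1cccc([CH:6]=[CH2:4])c1>>CC(C)[C@H:1]1[S:5][O:2][C@@H:6](c2cccc(Cl)c2)[CH2:4]1`

`CC(C)/[CH:1]=[S+:5]/[O-:2].C1CC1[CH:6]=[CH2:4]>>CC(C)[C@@H:1]1[S:5][O:2][C@H:6](C2CC2)[CH2:4]1`

The two reactions shown share their class: either one, taken from left to right as drawn, is a 1,3-dipolar cycloaddition of a sulfine (a thiocarbonyl oxide) to an alkene.

The left-hand sides of the 3-chlorophenyl member and the cyclopropyl member hold one and the same sulfine: C1 bears an isopropyl group and a hydrogen and is doubly bonded to S5, and S5 is singly bonded to O2, with a formal positive charge on S5 and a formal negative charge on O2. Beside the sulfine stands an alkene, in which C4 is a terminal methylene carbon and C6 bears one hydrogen and the varied group. Each right-hand side is a single uncharged molecule with a saturated ring of five atoms, running from C1 through S5, O2, C6 and C4 and back to C1. The new bonds are C1-C4 and O2-C6. C1-S5 drops to a single bond, and C4-C6 drops to a single bond. The formal charges on S5 and O2 are gone. The one group that is changed stands on C6, an atom whose bonds change: a 3-chlorophenyl group in the 3-chlorophenyl member, a cyclopropyl group in the cyclopropyl member. It is bonded directly to C6 on both sides of each reaction, and on the right-hand side C6 is the ring carbon bonded to O2 and C4. The chlorine of the 3-chlorophenyl group stands further off, on the aromatic ring, meta to the ring carbon bonded to C6.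

Which member has the lower, that is the more negative, reaction energy is said only for differences above 1.0 kcal/mol; reactants and products keep their gas-phase structures, and the solvent model is applied to these in a single-point calculation; the level B3LYP-D3(BJ)/def2-SVP and electronic energy are common to the four reaction energies; both reaction energies are defined alike: the difference between the separate, relaxed molecules of the two sides, with the left-hand side subtracted. In the gas phase, -43.6 kcal/mol is computed as the reaction energy of the 3-chlorophenyl member, -45.9 kcal/mol as that of the cyclopropyl member; the difference comes to 2.3 kcal/mol, and the lower value belongs to the cyclopropyl member. In a conductor-like polarizable continuum model of toluene the reaction energy of the 3-chlorophenyl member is -41.5 kcal/mol and that of the cyclopropyl member -43.8 kcal/mol: a difference of 2.3 kcal/mol, and the cyclopropyl member lies lower. Subtracting the 3-chlorophenyl member's reaction energy from the cyclopropyl member's gives the energy of a formal exchange: the cyclopropyl member's reaction forwards, the 3-chlorophenyl member's backwards. As the medium changes, the 3-chlorophenyl member's reaction energy shifts by +2.1 kcal/mol, the cyclopropyl member's by +2.1 kcal/mol: the difference stays at -2.3 kcal/mol, the same to the tenth. The count for this class covers 480 pairs built from 376 reactions: this change of medium shifts a reaction energy by 1.8 kcal/mol and the difference within a pair by 0.3 kcal/mol, median sizes; in eight pairs out of ten the difference changes by at most 0.5 kcal/mol; ranking is possible in the gas phase for 374 pairs: in the conductor-like model of toluene the ranking comes out the same in 364, opposite in none, too close to call in 10; this pair was itself counted. Looking ahead to the next pair of this class, the difference in the gas phase is kept as the estimate in the conductor-like model of toluene, with 0.5 kcal/mol either way covering eight cases out of ten; in 364 of the 374 ranked pairs the lower member stays the same; for a single reaction energy the median shift is 1.8 kcal/mol, two times the difference's 0.3 kcal/mol or more; the counts compare one setting with the other and give no verdict on the continuum model. The rule holds exactly here: the difference is the same to the tenth at both settings; in the gas phase as in the conductor-like model of toluene, the lower reaction energy belongs to the cyclopropyl member.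

How often such an estimate holds was counted on some computed cases of the class; for further cases it may hold less often.

The def2-SVP basis is too small for the bonds of oxidised sulfur. On the same geometries the more reliable ωB97M-V/def2-TZVP gives gas-phase reaction energies of -35.9 kcal/mol for the 3-chlorophenyl member and -37.3 kcal/mol for the cyclopropyl member.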